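Bonds to keep track of in `C[S@@:6](=[O:4])[S:9][CH2:7]C1CCCC1>>C[S:6][OH:4].C1CCC([CH:7]=[S:9])C1`: H7-O4 has to form, while H7-C7 and S9-S6 have to break. That makes one new bond and two lost ones. Reading the reactant from the left, S6 carries a methyl group, a double bond to O4 and a single bond to S9. S9 is joined to C7, a carbon with two hydrogens, H7 among them, and a cyclopentane ring. H7 has to travel from C7 over to O4. On the product side, C7-S9 rises to a double bond and S6-O4 drops to a single bond. As drawn, the bonds of the cyclopentane ring stay as they are.

As drawn, from left to right, this step is a syn elimination of a thiosulfinate over five centres, giving a thiocarbonyl compound and a sulfenic acid. At the saddle point the reacting atoms form a ring of five atoms.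

The saddle point and the minima on both sides were optimised at B3LYP-D3(BJ)/def2-SVP in the gas phase, and every other level in these notes is a single point on those structures. Open questions: what does each single-point level do to the barrier? How high is the barrier at each level? And what is the reaction energy at each? Unless something else is named, an energy here is an electronic energy at B3LYP-D3(BJ)/def2-SVP in the gas phase, and a barrier is counted from the reactant at its lowest located minimum.

Shifts come ahead of the barriers. The first single-point level differs from the geometry's own in the basis set alone: set against B3LYP-D3(BJ)/def2-SVP, B3LYP-D3(BJ)/def2-TZVP//B3LYP-D3(BJ)/def2-SVP raises the barrier, counted from the reactant at its lowest located minimum, by 7.0 kcal/mol, both in electronic energy in the gas phase. The second differs from it in both functional and basis set: set against B3LYP-D3(BJ)/def2-SVP, ωB97M-V/def2-TZVP//B3LYP-D3(BJ)/def2-SVP raises the barrier, counted from the reactant at its lowest located minimum, by 10.2 kcal/mol, both in electronic energy in the gas phase.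

Now the barriers, with the levels in the same order. The calculation starts from a barrier of 16.7 kcal/mol at B3LYP-D3(BJ)/def2-SVP in the gas phase, in electronic energy, above the reactant at its lowest located minimum. Next comes a barrier of 23.7 kcal/mol at B3LYP-D3(BJ)/def2-TZVP//B3LYP-D3(BJ)/def2-SVP in the gas phase, in electronic energy, above the reactant at its lowest located minimum. The third entry for the saddle point is a barrier of 26.9 kcal/mol at ωB97M-V/def2-TZVP//B3LYP-D3(BJ)/def2-SVP in the gas phase, in electronic energy, above the reactant at its lowest located minimum.

On to the far end of the path, where the two products stand apart, again level by level. For the geometry's own level there is a reaction energy of 16.3 kcal/mol at B3LYP-D3(BJ)/def2-SVP in the gas phase, in electronic energy, between the separate, relaxed molecules of the two sides. The first single point has a reaction energy of 22.5 kcal/mol at B3LYP-D3(BJ)/def2-TZVP//B3LYP-D3(BJ)/def2-SVP in the gas phase, in electronic energy, between the separate, relaxed molecules of the two sides. The second has a reaction energy of 20.1 kcal/mol at ωB97M-V/def2-TZVP//B3LYP-D3(BJ)/def2-SVP in the gas phase, in electronic energy, between the separate, relaxed molecules of the two sides.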